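The forecaster thought at once of a cycloaddition in which a four-carbon unit with two double bonds meets a two-carbon unit that bears a nitro group. The structures as drawn are `[CH2:1]=[CH:9][C:2](=[CH2:4])F` and `[CH2:6]=[CH:7][N+](=O)[O-]`, and the product is the six-membered ring `O=[N+]([O-])[C@@H:7]1[CH2:1][CH:9]=[C:2](F)[CH2:4][CH2:6]1`. The new bonds are C1-C7 and C4-C6. The fluorine sits on C2 and the nitro group on C7.

The forecaster reasoned that the nitro group would make its molecule a strong acceptor of electrons. It reasoned that the fluorine would add only slightly to the electron density of the other molecule, and it expected a moderate barrier for that reason. The forecaster mistakenly assumed that C7 would carry the greater part of the accepting character, which in a nitroalkene lies on the far carbon, here C6. It expected the bond to C7 to be the shorter of the two new bonds at the transition state, and it expected the bond to the unsubstituted carbon C6 to be the longer. The forecaster argued that the fluorine would make C1 the more nucleophilic end, which should push the two lengths the same way, but this premise is probably mistaken too, since a fluorine on C2 donates towards C4. The forecaster judged that the reaction would release energy, and it concluded that the transition state should lie early on the way from reactants to product.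

Now to the calculation, beginning with names: partner A is `[CH2:1]=[CH:9][C:2](=[CH2:4])F`, which bears C1, C2, C4 and C9, and partner B is `[CH2:6]=[CH:7][N+](=O)[O-]`, which bears C6 and C7. At the saddle point the reacting atoms form a ring of six atoms, in the endo arrangement, and the structure has a single imaginary frequency of 427i cm-1. The geometry comes next, one new bond at a time. The optimised saddle point has C1-C7 at 2.48 Å at the transition state. The forecast of 2.10 Å for C1-C7 came out 0.38 Å too short. The other new bond joins the methylene end next to the fluorine-bearing carbon to the methylene end of partner B, and the same structure shows C4-C6 at 2.11 Å. For this second distance, the forecast of 2.52 Å for C4-C6 came out 0.41 Å too long.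

Lengths say where the atoms stand; how much bonding there is between them is a separate question, and it needs a definition: by bond order is meant the Wiberg bond order in the IAO basis, by charge the IAO charge, at B3LYP-D3(BJ)/def2-SVP. On that measure, C1-C7 stands at 23% of its change in bond order at the transition state, and C4-C6 stands at 43% of its change in bond order. Over both bonds, the two forming bonds have made 33% of their change in bond order on average. On the place of the saddle point along the way, the blind forecast that the transition state would be early holds: the transition state is early.

The frontier orbitals bear on the direction in which electrons pass between the partners: the gap from the HOMO of partner A to the LUMO of partner B at B3LYP-D3(BJ)/def2-SVP, 4.0 eV, is smaller than the gap from the HOMO of partner B to the LUMO of partner A at B3LYP-D3(BJ)/def2-SVP, 6.9 eV.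

What remains is the height of the saddle point, and here a convention is needed: unless something else is named, an energy here is an electronic energy at ωB97M-V/def2-TZVP on geometries from B3LYP-D3(BJ)/def2-SVP in the gas phase, and a barrier is counted from the separated molecules. The result depends on the functional and the basis set. Keeping the structures of the saddle point and of the minima on both sides as B3LYP-D3(BJ)/def2-SVP gave them, the barrier in electronic energy above the separated molecules in the gas phase is 8.9 kcal/mol at B3LYP-D3(BJ)/def2-SVP, 12.8 kcal/mol at B3LYP-D3(BJ)/def2-TZVP, 14.9 kcal/mol at M06-2X/def2-TZVP, 10.0 kcal/mol at PBE0-D3(BJ)/def2-TZVP and 16.2 kcal/mol at ωB97M-V/def2-TZVP. The reaction as a whole has a reaction energy in electronic energy between the separate, relaxed molecules of the two sides at ωB97M-V/def2-TZVP//B3LYP-D3(BJ)/def2-SVP in the gas phase that comes to -50.8 kcal/mol. The climb itself comes out as a barrier of 16.2 kcal/mol in electronic energy above the separated molecules at ωB97M-V/def2-TZVP//B3LYP-D3(BJ)/def2-SVP in the gas phase. The blind forecast of 15.0 kcal/mol for the barrier in electronic energy above the separated molecules at ωB97M-V/def2-TZVP//B3LYP-D3(BJ)/def2-SVP in the gas phase came out 1.2 kcal/mol too low, which counts as a hit.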